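`N#Cc1ccc([C@H:8]2[CH:1]=[C:7](C(F)(F)F)[O:2]2)cc1>>N#Cc1ccc(/[CH:8]=[CH:1]/[C:7](C(F)(F)F)=[O:2])cc1`

`C[Si](C)(C)[C@H:8]1[CH:1]=[C:7](C(F)(F)F)[O:2]1>>C[Si](C)(C)/[CH:8]=[CH:1]/[C:7](C(F)(F)F)=[O:2]`

As drawn, from left to right, either reaction is a four-electron ring opening of a 2H-oxete.

In both the 4-cyanophenyl member and the trimethylsilyl member, the reactant contains the same four-membered ring of three carbons and one oxygen, with one carbon-carbon double bond in it. The ring atoms run C8, C1, C7, O2 and back to C8. C1 carries a hydrogen and is double-bonded to C7; C7 also bears a trifluoromethyl group and is bonded to O2; C8 is a saturated stereocentre with one hydrogen and the varied group. In both reactions O2-C8 breaks and the ring opens, while no bond forms between atoms that were unconnected. In the same step, C7-C1 drops to a single bond, O2-C7 rises to a double bond, and C1-C8 rises to a double bond. The one group changed is the substituent on C8: in the 4-cyanophenyl member, a benzene ring joined through one of its carbons, with a cyano group at the opposite ring position; in the trimethylsilyl member, a silicon atom carrying three methyl groups. This group stands directly on C8, one end of the breaking bond, and the trifluoromethyl group on C7 stands across the ring from it. Each product is an open-chain trifluoromethyl ketone, with C7 as the carbonyl carbon and O2 as the carbonyl oxygen. A trans alkene, C1-C8, links that carbonyl carbon to the varied group.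

Gaps of 1.0 kcal/mol or less are left uncalled; the numbers compared are electronic energies in the gas phase; the zero of both barriers is the reactant at its lowest located minimum; the energies at both levels rest on the geometries optimised at B3LYP-D3(BJ)/def2-SVP.

At B3LYP/def2-SVP one finds a barrier of 16.9 kcal/mol for the 4-cyanophenyl member and of 25.4 kcal/mol for the trimethylsilyl member: the two lie 8.5 kcal/mol apart, and the 4-cyanophenyl member has the lower barrier.

At B3LYP-D3(BJ)/def2-SVP the calculation gives 16.9 kcal/mol for the 4-cyanophenyl member and 25.5 kcal/mol for the trimethylsilyl member: the 4-cyanophenyl member has the lower barrier, by 8.6 kcal/mol.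

Going from B3LYP/def2-SVP to B3LYP-D3(BJ)/def2-SVP, the barrier of the 4-cyanophenyl member moves by 0.0 kcal/mol, that of the trimethylsilyl member by +0.1 kcal/mol: the gap (the trimethylsilyl member's barrier less the 4-cyanophenyl member's) goes from +8.5 kcal/mol to +8.6 kcal/mol and so moves by 0.1 kcal/mol.

Across 368 counted pairs of 264 reactions in this class, a barrier's move has a median size of 0.5 kcal/mol, a gap's move one of 0.2 kcal/mol, and eight of ten gaps move by no more than 0.4 kcal/mol; where the gap is called at B3LYP/def2-SVP, in 294 pairs, the order holds at B3LYP-D3(BJ)/def2-SVP in 290, turns in none and is too close to call in 4; the count takes in this pair too.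

Where a further pair of the class comes in, the estimate of the gap at B3LYP-D3(BJ)/def2-SVP is the gap at B3LYP/def2-SVP, to within 0.4 kcal/mol in eight cases of ten; the barriers themselves move at least twice as far: 0.5 kcal/mol in the median against 0.2 kcal/mol; these numbers are on the change of level alone, not on how true either level is.

Here the gap moves by 0.1 kcal/mol, which is within the allowance of 0.4 kcal/mol; the pair's order holds: the 4-cyanophenyl member has the lower barrier at B3LYP/def2-SVP and at B3LYP-D3(BJ)/def2-SVP.

How often such an estimate holds was counted on some computed cases of the class; for further cases it may hold less often.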